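`[CH3:6][OH:4].C[C:7](C)=[N:5]c1cccnc1>>[CH2:6]=[O:4].C[CH:7](C)[NH:5]c1cccnc1`

`[CH3:6][OH:4].C[C:7](C)=[N:5]c1c(F)c(F)c(F)c(F)c1F>>[CH2:6]=[O:4].C[CH:7](C)[NH:5]c1c(F)c(F)c(F)c(F)c1F`

The two reactions drawn here belong to one class: read from left to right, each is an uncatalysed transfer of two hydrogens from an alcohol to an imine.

The single change between the two structures is the group on N5: a 3-pyridyl ring in the 3-pyridyl member, a pentafluorophenyl ring in the pentafluorophenyl member. The 3-pyridyl group is a six-membered ring with one ring nitrogen, which lies three bonds from N5. The pentafluorophenyl group is a six-membered carbon ring in which each of the five carbons not bonded to N5 bears a fluorine. Either group is bonded directly to N5, itself a reacting atom. The alcohol in both members is methanol, whose C6 bears H6 and whose O4 bears H4. The imine partner has C7 doubly bonded to N5, and C7 also carries two methyl groups. Two bonds break, H6-C6 and O4-H4, and two bonds form, H6-C7 and H4-N5. C6-O4 rises to a double bond, and C7-N5 drops to a single bond. The products are formaldehyde, made up of C6 and O4, and a secondary amine whose N5 bears the former H4, the aryl group and the isopropyl group built on C7, which now holds the former H6.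

All barriers here are electronic energies from one level, B3LYP-D3(BJ)/def2-SVP; the zero of both barriers is the separated molecules; two barriers that lie 1.0 kcal/mol or less apart count as too close to call; one set of geometries, from the gas phase, serves both media. In the gas phase the barrier is 19.2 kcal/mol for the 3-pyridyl member and 23.5 kcal/mol for the pentafluorophenyl member; between the two lies a gap of 4.3 kcal/mol, the 3-pyridyl member being the lower. The 3-pyridyl member's barrier stands at 20.3 kcal/mol and the pentafluorophenyl member's at 24.3 kcal/mol in a conductor-like polarizable continuum model of toluene; between the two lies a gap of 4.0 kcal/mol, the 3-pyridyl member being the lower. From the gas phase to the conductor-like model of toluene the 3-pyridyl member's barrier moves by +1.1 kcal/mol and the pentafluorophenyl member's by +0.8 kcal/mol: the gap (the pentafluorophenyl member's barrier less the 3-pyridyl member's) goes from +4.3 kcal/mol to +4.0 kcal/mol and so moves by 0.3 kcal/mol. Over 169 counted pairs, made of 157 reactions of this class, the same change of medium moves a barrier by 0.8 kcal/mol in the median and a pair's gap by 0.2 kcal/mol, sizes without sign; eight of ten gaps move by 0.5 kcal/mol or less; of the 97 pairs with a called gap in the gas phase the order is the same in the conductor-like model of toluene for 83, the other way round for none and too close to call for 14; this pair is among those counted. For a further pair of this class, take the gap in the gas phase as the estimate of the gap in the conductor-like model of toluene, usually to within 0.5 kcal/mol; against a gap's 0.2 kcal/mol, a barrier's own median move is 0.8 kcal/mol: twice as much or more; none of these numbers says how accurate the continuum model is. Here the gap moves by 0.3 kcal/mol, which is within the allowance of 0.5 kcal/mol; the order of the two holds, with the 3-pyridyl member the lower in the gas phase as in the conductor-like model of toluene.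

How often such an estimate holds was counted on some computed cases of the class; for further cases it may hold less often.

B3LYP-D3(BJ)/def2-SVP puts the gas-phase barriers too low: on the same geometries ωB97M-V/def2-TZVP gives 30.6 kcal/mol for the 3-pyridyl member and 34.8 kcal/mol for the pentafluorophenyl member.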